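`CC1(C)CC[CH:8]([S@:7](C)=[O:9])[CH2:1]C1`

Look at what sits on the reacting atoms, everyone: ring carbon C8 carries one hydrogen and sulfur S7, S7 bears a methyl group and oxygen O9, and the neighbouring ring carbon C1 is a methylene, with H1 as one of its two hydrogens: `CC1(C)CC[CH:8]([S@:7](C)=[O:9])[CH2:1]C1>>C[S:7][OH:9].CC1(C)CC[CH:8]=[CH:1]C1`. The step drawn here, read from left to right, is a sulfoxide syn elimination.

What is the molecule on the left? It is a carbon ring of six members with the sulfur group as one substituent. A further ring carbon bears two methyl groups, and one methylene links that carbon to C1. What do you find on the right? There are two separate molecules. One is `CC1(C)C[CH:1]=[CH:8]CC1`, the same ring with its two methyl groups and without sulfur. The other is `C[S:7][OH:9]`, in which S7 carries the methyl group and O9, and O9 carries the former H1. Which bond is new? H1-O9 forms. Which bonds are gone? H1-C1 breaks and C8-S7 breaks. H1 passes from C1 to O9, and you can see that C1-C8 rises to a double bond. The sulfur-oxygen bond is drawn double on the left and single on the right.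

Both levels are run on one set of geometries, from B3LYP-D3(BJ)/def2-SVP; electronic energies in the gas phase are used throughout; each reaction energy is taken between the separate, relaxed molecules of the two sides. From B3LYP/def2-SVP to B3LYP-D3(BJ)/def2-SVP this step's reaction energy goes from 4.2 kcal/mol to 11.7 kcal/mol; that is a shift of +7.5 kcal/mol. In this class, with 121 steps counted, the shift has its median at +8.4 kcal/mol; +6.2 kcal/mol to +11.4 kcal/mol holds eight of ten; this step, not one of those counted, lies inside that span. With a further step of this class in hand, the estimate of the reaction energy at B3LYP-D3(BJ)/def2-SVP is the value at B3LYP/def2-SVP plus 8.4 kcal/mol, with a margin of 3.0 kcal/mol, that span's farthest reach from its median; it is the shift's spread that the margin measures: how near either level comes to the true value is another matter. This step by the rule: 4.2 kcal/mol plus 8.4 kcal/mol comes to 12.6 kcal/mol, against 11.7 kcal/mol at B3LYP-D3(BJ)/def2-SVP; the difference, 0.9 kcal/mol, is inside the margin; without the median shift the two values lie 7.5 kcal/mol apart.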